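How high is the barrier for this step, and what does the way up look like? Time to read the drawing, an iodopyrimidine meeting a bipyridine copper lactam complex: `CCCN(CCC)c1c(C)nc(-c2c(C)cc(C)cc2OC)n[c:3]1[I:4].[Cu:1]<-1(<-[n]2c(cccc2)-c2cccc[n]12)[N:2]1C(=O)CCC1>>[Cu:1]<-1([N:2]2CCCC2=O)([c:3]2c(c(nc(-c3c(OC)cc(C)cc3C)n2)C)N(CCC)CCC)(<-[n]2c(cccc2)-c2[n]1cccc2)[I:4]`

The step is the cleavage of an aryl-halogen bond at a neutral copper complex, an oxidative addition. Which atoms move? As the drawing has it, Cu1-C3 and Cu1-I4 form, and C3-I4 breaks. The coordinates and energies were obtained with OrbMol v2, which is a neural network potential. Now the metal. In the starting complex Cu1 holds bipyridine and a deprotonated pyrrolidinone. N2 is the lactam ring nitrogen, bonded to Cu1 and to the carbonyl carbon, and the bipyridine holds Cu1 through both of its ring nitrogens. An arrow in the drawing is a bond whose two electrons come from the ligand. On the other partner, C3 sits in the pyrimidine ring between a ring nitrogen and the carbon bearing the dipropylamino group, and it carries I4. Elsewhere the ring bears a methyl group and a methoxy-dimethylphenyl group.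

The drawing leaves a few things open. Do the partners start apart or together? At the start the two drawn molecules lie together as a single complex. And where is the iodide relative to the metal? The aryl halide is not yet bound to Cu1 at the start, and its approach is part of the climb. Which spin state applies along the way? All three points were calculated as singlets.

On to the shape. What happens to the carbon-iodine bond? C3-I4 is 2.11 Å in the starting form, 2.40 Å at the top of the barrier and 3.04 Å in the final form. And the new contacts on the metal? At the top of the barrier Cu1-C3 is 2.09 Å, in the final form 1.92 Å. Cu1-I4 moves from 2.56 Å at the top of the barrier to 2.48 Å in the final form. What about the lactam nitrogen on Cu1? At the top of the barrier Cu1-N2 is 1.97 Å, in the final form 1.93 Å. Then the angles at the metal. The angle C3-Cu1-I4 passes from 61° at the top of the barrier to 86° in the final form. The angle N2-Cu1-C3 moves from 95° at the top of the barrier to 86° in the final form.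

Energies last. OrbMol v2 was fitted to ωB97M-V/def2-TZVPD; a small network trained at that level on similar steps corrected its electronic energies. Zero-point energy is left out of the electronic energies. Counting starts at the first minimum, in gas-phase electronic energy. The profile has a climb of 18.5 kcal/mol to the saddle point and an activation barrier of 3.4 kcal/mol for the way back. Only one starting conformer and arrangement of the partners was followed. The step ends 15.1 kcal/mol above its start. One nitrogen of the chelating ligand is held only loosely by copper once this step has ended.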